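In the reaction drawn as `C[N:7]=[N+:2]=[N-:5].CC(=O)[C:1]#[CH:9]>>CC(=O)[c:1]1[n:5][n:2][n:7](C)[cH:9]1`, a methyl group sits on N7 of the azide, and the terminal nitrogen N5 stands at the other end of the chain, beyond N2. On the alkyne, an acetyl group sits on C1 and a hydrogen on C9. Two bonds form, N7-C9 and N5-C1, and the product carries the methyl group on N7 and the acetyl group on C1. The product is a ring of five atoms.

As drawn, from left to right, this step is a 1,3-dipolar cycloaddition of an azide to an alkyne.

The forecaster reasoned that the acetyl group would lower the empty orbital of the alkyne. The forecaster expected this to bring the barrier down relative to an unactivated alkyne. Against that, the azide would have to bend strongly, and both partners would lose conjugation energy at the transition state. For the overall change, the forecaster reasoned that two pi bonds would be traded for two sigma bonds and that the high-energy azide would be consumed. The reaction energy should therefore be strongly negative.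

What follows is electronic energy at ωB97M-V/def2-TZVP on geometries from B3LYP-D3(BJ)/def2-SVP in the gas phase, with each barrier counted from the separated molecules, wherever nothing else is named. The calculation finds a 15.8 kcal/mol barrier at ωB97M-V/def2-TZVP//B3LYP-D3(BJ)/def2-SVP in the gas phase, in electronic energy, above the separated molecules. The blind forecast of 19.0 kcal/mol for the barrier in electronic energy above the separated molecules at ωB97M-V/def2-TZVP//B3LYP-D3(BJ)/def2-SVP in the gas phase proved 3.2 kcal/mol too high.

This one saddle point can be quoted in several kinds of energy. Zero-point energy comes first: going from electronic energy to electronic energy with zero-point energy at B3LYP-D3(BJ)/def2-SVP in the gas phase moves the barrier, counted from the separated molecules, by 0.9 kcal/mol: the two values count as about the same. The value on this footing is a 16.7 kcal/mol barrier at ωB97M-V/def2-TZVP//B3LYP-D3(BJ)/def2-SVP in the gas phase, in electronic energy with zero-point energy, above the separated molecules.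

The enthalpy of activation is the heat content of the saddle point minus that of the separated reactants, with zero-point and thermal energy included. Its value stands at a 16.3 kcal/mol barrier at ωB97M-V/def2-TZVP//B3LYP-D3(BJ)/def2-SVP in the gas phase, in enthalpy, above the separated molecules, and going from electronic energy to enthalpy at B3LYP-D3(BJ)/def2-SVP in the gas phase moves the barrier, counted from the separated molecules, by 0.5 kcal/mol: the two values count as about the same.

Free energy is the next kind: going from electronic energy to free energy (harmonic, 1 atm) at B3LYP-D3(BJ)/def2-SVP in the gas phase raises the barrier, counted from the separated molecules, by 12.6 kcal/mol. That step yields a 28.4 kcal/mol barrier at ωB97M-V/def2-TZVP//B3LYP-D3(BJ)/def2-SVP in the gas phase, in free energy (harmonic, 1 atm), above the separated molecules. The treatment of the low modes comes next, with a 29.1 kcal/mol barrier at ωB97M-V/def2-TZVP//B3LYP-D3(BJ)/def2-SVP in the gas phase, in free energy (low modes after Grimme, 1 atm), above the separated molecules. The standard state is the remaining choice. In the harmonic treatment it leads to a 26.5 kcal/mol barrier at ωB97M-V/def2-TZVP//B3LYP-D3(BJ)/def2-SVP in the gas phase, in free energy (harmonic, 1 M), above the separated molecules. In the low-mode treatment it leads to a 27.2 kcal/mol barrier at ωB97M-V/def2-TZVP//B3LYP-D3(BJ)/def2-SVP in the gas phase, in free energy (low modes after Grimme, 1 M), above the separated molecules.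

The step leads on to the product. The path ends at a -77.2 kcal/mol reaction energy at ωB97M-V/def2-TZVP//B3LYP-D3(BJ)/def2-SVP in the gas phase, in electronic energy, between the minima at the two ends of the path. Beside it stands a -74.8 kcal/mol reaction energy at B3LYP-D3(BJ)/def2-SVP in the gas phase, in electronic energy, between the minima at the two ends of the path. The separate molecules yield a -82.0 kcal/mol reaction energy at ωB97M-V/def2-TZVP//B3LYP-D3(BJ)/def2-SVP in the gas phase, in electronic energy, between the separate, relaxed molecules of the two sides. The blind forecast of -66.0 kcal/mol for the reaction energy in electronic energy between the separate, relaxed molecules of the two sides at ωB97M-V/def2-TZVP//B3LYP-D3(BJ)/def2-SVP in the gas phase proved 16.0 kcal/mol too high.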